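We start with the groups on the reacting atoms in `CC[c:7]1[n:8][n:10][cH:2][n:4][n:6]1.C[C:5](C)=[CH:3]CC#N>>CC[C@@:7]12[N:8]=[N:10][C@@H:2]([N:4]=[N:6]1)[C:5](C)(C)[C@@H:3]2CC#N`. On the left stands a six-membered ring of four nitrogens and two carbons: C7 carries an ethyl group, and C2 carries a hydrogen. In the alkene, C5 carries two methyl groups, and C3 carries a hydrogen and a methylene that ends in the cyano group. As drawn, from left to right, this step is a Diels-Alder reaction of an azine with an alkene or allene.

Two bonds form, C7-C3 and C2-C5, so the carbon with the ethyl group meets the carbon with the chain, and the ring carbon with the hydrogen meets the carbon with the two methyl groups. C3-C5 drops to a single bond. N6-N4 rises to a double bond, and so does N8-N10. In the drawn product, C3 and C5 form a bridge between C7 and C2.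

We have the saddle point and the minima on both sides optimised at B3LYP-D3(BJ)/def2-SVP in the gas phase, and every other level on our board is a single point on those geometries. How high is the barrier to these two new bonds? What does each single point give for this same saddle point? Unless something else is named, an energy here is an electronic energy at B3LYP-D3(BJ)/def2-SVP in the gas phase and a barrier is counted from the separated molecules. The climb comes out in the calculation as a 10.1 kcal/mol barrier at B3LYP-D3(BJ)/def2-SVP in the gas phase, in electronic energy, above the separated molecules. Our first single point gives a 10.9 kcal/mol barrier at M06-2X/6-311+G(d,p)//B3LYP-D3(BJ)/def2-SVP in the gas phase, in electronic energy, above the separated molecules. The second single point returns a 14.6 kcal/mol barrier at ωB97M-V/def2-TZVP//B3LYP-D3(BJ)/def2-SVP in the gas phase, in electronic energy, above the separated molecules.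

Now we turn to the two ends of the path: what lies between the two sides of the equation? The optimised structures yield a -19.4 kcal/mol reaction energy at B3LYP-D3(BJ)/def2-SVP in the gas phase, in electronic energy, between the separate, relaxed molecules of the two sides. The first single point has a -24.2 kcal/mol reaction energy at M06-2X/6-311+G(d,p)//B3LYP-D3(BJ)/def2-SVP in the gas phase, in electronic energy, between the separate, relaxed molecules of the two sides. For the second single point we write down a -23.1 kcal/mol reaction energy at ωB97M-V/def2-TZVP//B3LYP-D3(BJ)/def2-SVP in the gas phase, in electronic energy, between the separate, relaxed molecules of the two sides.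

Back to the barrier: how far does each single point stand from the level of the geometry? Going from B3LYP-D3(BJ)/def2-SVP to M06-2X/6-311+G(d,p)//B3LYP-D3(BJ)/def2-SVP, in electronic energy in the gas phase, moves the barrier, counted from the separated molecules, by 0.8 kcal/mol: the two values count as about the same. On the next line of the board, going from B3LYP-D3(BJ)/def2-SVP to ωB97M-V/def2-TZVP//B3LYP-D3(BJ)/def2-SVP, in electronic energy in the gas phase, raises the barrier, counted from the separated molecules, by 4.5 kcal/mol.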